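`CC(=O)c1ccc([C:9](=O)[O:4]/[CH:5]=[CH:8]\[C:2](C)=[O:1])cc1>>CC(=O)c1ccc([C:9](=O)[O:1]/[C:2](C)=[CH:8]\[CH:5]=[O:4])cc1`

`C[C:2](=[O:1])/[CH:8]=[CH:5]\[O:4][C:9](=O)c1cc(F)cc(F)c1>>C/[C:2]([O:1][C:9](=O)c1cc(F)cc(F)c1)=[CH:8]/[CH:5]=[O:4]`

The pair shown is made of two reactions of a single class: each time, from left to right as drawn, a 1,5-shift of an acyl group between the two oxygens of an enol ester of a 1,3-dicarbonyl compound.

The 4-acetylphenyl member and the 3,5-difluorophenyl member share the same reacting core, and each label means the same atom in both. On the left-hand side of each stands a methyl ketone, with O1 double-bonded to C2. C2 is joined to C8, C8 is double-bonded to C5, and C5 carries O4, the ester oxygen bound to the acyl carbon C9. On the right-hand side stands an enol ester again, now with C9 on O1, C2 double-bonded to C8, and an aldehyde at C5, whose oxygen is O4.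

Reading from left to right, O1-C9 forms and O4-C9 breaks. O1-C2 drops to a single bond, and C2-C8 rises to a double bond. C8-C5 drops to a single bond, and C5-O4 rises to a double bond.

The one group that changes from member to member is the benzene ring on C9 with its substituents. C9 is an atom whose bonds change, and the ring stands directly on it on both sides of each reaction. In the 4-acetylphenyl member the ring carries an acetyl group para to C9. In the 3,5-difluorophenyl member it carries two fluorines, each meta to C9. These ring substituents sit further off, on ring atoms whose bonds stay as drawn.

Which member has the lower, that is the more negative, reaction energy is said only for differences above 1.0 kcal/mol; a reaction energy is, for both members, the difference between the reactant and the product, each at its lowest located minimum, left-hand side subtracted from right-hand side; structures are not part of the comparison: reactants and products are the gas-phase ones in both media; the level B3LYP-D3(BJ)/def2-SVP and electronic energy are common to the four reaction energies.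

In the gas phase the reaction energy of the 4-acetylphenyl member is 3.5 kcal/mol and that of the 3,5-difluorophenyl member 3.7 kcal/mol; the two differ by 0.2 kcal/mol: too close to call.

The 4-acetylphenyl member has a reaction energy of 4.2 kcal/mol in a conductor-like polarizable continuum model of acetonitrile, the 3,5-difluorophenyl member one of 3.0 kcal/mol; the 3,5-difluorophenyl member's reaction energy is the lower of the two, by 1.2 kcal/mol.

The difference, the 3,5-difluorophenyl member's reaction energy less the 4-acetylphenyl member's, is what a formal exchange would cost or give: the 3,5-difluorophenyl member's reaction forwards together with the 4-acetylphenyl member's backwards.

The shifts from the gas phase to the conductor-like model of acetonitrile are +0.7 kcal/mol (the 4-acetylphenyl member) and -0.7 kcal/mol (the 3,5-difluorophenyl member); the difference was +0.2 kcal/mol and becomes -1.2 kcal/mol: a change of 1.4 kcal/mol.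

In this class, where 292 pairs of 222 reactions are counted, a reaction energy shifts by 0.2 kcal/mol in the median, a difference by 0.3 kcal/mol (sizes only); eight in ten differences change by 0.9 kcal/mol at most; for the 76 pairs that can be ranked in the gas phase, the ranking in the conductor-like model of acetonitrile is the same in 55, reversed in none and too close to call in 21; the pairs counted for the class include this pair.

For one more pair from the class, the difference in the gas phase serves as the estimate in the conductor-like model of acetonitrile, to within 0.9 kcal/mol eight times out of ten; in 55 of the 76 ranked pairs the lower member stays the same; single reaction energies are shifted no more than differences in this class: 0.2 kcal/mol against 0.3 kcal/mol in the median; what is measured is the change of medium, not the error of the continuum model.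

Carried over unchanged, this pair's difference would be off by 1.4 kcal/mol, outside the 0.9 kcal/mol allowed; and a ranking is possible in the conductor-like model of acetonitrile (the 3,5-difluorophenyl member lower) but not in the gas phase.

How often such an estimate holds was counted on some computed cases of the class; for further cases it may hold less often.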